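Which bonds have to be made and broken in `C[C:9](C)=[CH:4][CH2:5][O:3][S@@:1](=O)c1ccc(Cl)cc1>>C[C:9](C)([CH:4]=[CH2:5])[S:1](=O)(c1ccc(Cl)cc1)=[O:3]`, how far does the barrier of this step depend on the way it is calculated, and what should I allow for on a next step of its class?

The bond to be made is C9-S1, and the bond to be broken is C5-O3.

The step drawn here, read from left to right, is a [2,3] rearrangement of an allyl sulfinate to an allyl sulfone.

Let us read the reactant along its chain, one atom at a time. S1 carries three groups: a doubly bonded oxygen with no label, a phenyl ring with a chlorine para to the sulfur, and the singly bonded O3. As drawn, S1 is a stereocentre. O3 links S1 to C5, a methylene carbon. C5 is joined to C4, a carbon with one hydrogen, and C4 has a double bond to C9. C9 bears two methyl groups and no hydrogen.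

S1 and C9 are the two ends of this chain, with O3, C5 and C4 between them. At the saddle point the reacting atoms form a ring of five atoms.

The alkene changes place in the same step: C9-C4 drops to a single bond and C4-C5 rises to a double bond. O3-S1 also rises to a double bond. In the product, S1 bears two doubly bonded oxygens, the chlorophenyl ring and C9. C9 is now a quaternary carbon with S1, C4 and two methyl groups, and C5 is the methylene end of a vinyl group.

Counted from the reactant at its lowest located minimum: electronic energies, gas phase, geometries from B3LYP-D3(BJ)/def2-SVP throughout.

This step's barrier is 30.9 kcal/mol at B3LYP-D3(BJ)/def2-SVP and 33.0 kcal/mol at ωB97M-V/def2-TZVP: it moves by +2.1 kcal/mol.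

The moves of 98 steps computed alike in its class have the median +0.7 kcal/mol; the middle eight tenths reach from -0.7 kcal/mol to +1.6 kcal/mol: this step lies over the upper end of that span.

The steps scatter around the class's median move, +0.7 kcal/mol, by more than its size, so mind the allowance first; take what B3LYP-D3(BJ)/def2-SVP gives for the barrier of a next step computed alike, add the class's median, and the result estimates the ωB97M-V/def2-TZVP barrier within an allowance of 1.4 kcal/mol: in the class itself that held for eight of ten or more of the steps.

With no median added, this step's two barriers, 30.9 kcal/mol and 33.0 kcal/mol, are 2.1 kcal/mol apart; the class's median added gives a sum of 31.6 kcal/mol, 1.4 kcal/mol away: within the allowance; the allowance is the greater distance from the median to an end of the span, so a step past the end nearer the median may still lie within it.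

The 98 steps counted do not include this step.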